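You want the bonds that have to be made and broken, and the labels name them, so start from the reaction as drawn: `C1C[N+:2]([O-:3])=[CH:6]C1.CC1(C)CC(C)(C)[C:8]1=[S:5]>>CC1(C)CC(C)(C)[C:8]12[O:3][N:2]1CCC[C@H:6]1[S:5]2`. As drawn, from left to right, this step is a 1,3-dipolar cycloaddition of a nitrone to a thiocarbonyl group.

Which bonds are new on the product side? C6-S5 forms and O3-C8 forms, two new bonds. Which are gone? In the drawing, no pair of atoms loses its bond outright; C6-N2 drops to a single bond, and S5-C8 drops to a single bond.

Now the molecules. On the left you have `[O-:3][N+:2]1=[CH:6]CCC1`, a five-membered ring of N2, C6 and three methylene groups. N2 carries the formal positive charge, and O3, bonded to it, carries the formal negative charge. C6, the other end of the double bond to N2, bears one hydrogen and is bonded to a methylene group of the ring. The partner is `CC1(C)CC(C)(C)[C:8]1=[S:5]`, a four-membered carbon ring in which C8 is double-bonded to S5. What flanks C8? On each side stands a ring carbon bearing two methyl groups, and a methylene group links these two carbons.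

On the right stands `CC1(C)CC(C)(C)[C:8]12[O:3][N:2]1CCC[C@H:6]1[S:5]2`, which has no formal charges. Which atoms make up the new ring? C8, O3, N2, C6 and S5, five atoms. This ring is fused to the nitrogen-containing five-membered ring through the C6-N2 bond. C8 is a spiro atom, a member of both the new ring and the four-membered ring. C6 now has N2, S5, a methylene group and a hydrogen on it, and it is drawn with a defined configuration.

By reaction energy is meant the difference between the separate, relaxed molecules of the two sides; the energies are electronic, in the gas phase; the geometries come from B3LYP-D3(BJ)/def2-SVP and stay the same at both levels. This step's reaction energy is -23.6 kcal/mol at B3LYP-D3(BJ)/def2-SVP and -15.8 kcal/mol at B3LYP-D3(BJ)/def2-TZVP; that is a shift of +7.8 kcal/mol. Among the 40 steps counted for this class, the median shift is +5.3 kcal/mol and eight of ten fall between +4.3 kcal/mol and +7.0 kcal/mol; this step is among those counted and lies over that span. For a further step in this class, the estimate of the reaction energy at B3LYP-D3(BJ)/def2-TZVP is the value at B3LYP-D3(BJ)/def2-SVP plus 5.3 kcal/mol, with a margin of 1.7 kcal/mol, as far as that span reaches from the median; such a margin covers the move from one level to the other and says nothing of the error left at the second. This step by the rule: -23.6 kcal/mol plus 5.3 kcal/mol comes to -18.3 kcal/mol; the calculation at B3LYP-D3(BJ)/def2-TZVP has -15.8 kcal/mol; 2.5 kcal/mol apart, outside the margin. For steps of this kind the more reliable ωB97M-V/def2-TZVP puts the reaction energy about 10 kcal/mol lower than B3LYP-D3(BJ)/def2-TZVP does, which would make it about -26 kcal/mol for this step.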